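Which bonds change when this ring opens, and what sits on the carbons involved?

Start with the groups on the drawing, `C[Si](C)(C)C[C@@H:3]1[C:2](C)=[C:4](C)[C:5]1=O>>C[Si](C)(C)C/[CH:3]=[C:2](\C)[C:4](C)=[C:5]=O`: C3 carries a hydrogen and a trimethylsilylmethyl group, C2 and C4 carry one methyl group each, and C5 carries the carbonyl oxygen.

The step drawn here, read from left to right, is an electrocyclic ring opening of a cyclobutenone to a vinylketene.

The reactant is a ring of four carbons that holds one carbon-carbon double bond and a ketone carbonyl. Within that ring, C3 is bonded to C2 and to C5, and the double bond is C2-C4. The bond that breaks is C5-C3, the single bond between the carbonyl carbon and the carbon with the side chain. C2-C3 rises to a double bond, C4-C2 drops to a single bond, and C5-C4 rises to a double bond. The product is an open chain in which C5 stands between C4 and the oxygen, doubly bonded to both. At C3 the stereocentre gives way to an alkene carbon, and the drawing places its trimethylsilylmethyl group trans to C4 across C2-C3.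

As its zero a barrier has the reactant at its lowest located minimum; the barriers told here are electronic energies, all at B3LYP-D3(BJ)/def2-SVP; every structure stays as optimised in the gas phase; a solvent model changes the energy alone.

This step has a barrier of 26.6 kcal/mol in the gas phase and one of 27.1 kcal/mol in a conductor-like polarizable continuum model of toluene, and the shift is +0.5 kcal/mol.

Among the steps counted for the class, 919 in all, the same change of medium shifts the barrier by +0.8 kcal/mol in the median, and by +0.3 kcal/mol to +1.1 kcal/mol in eight of ten; this step, itself counted, lies within that span.

If a further step of this class is in question, add 0.8 kcal/mol to its barrier in the gas phase to estimate the one in the conductor-like model of toluene; that estimate has a margin of 0.5 kcal/mol (so far does the span reach from its median); what the margin covers is the shift's spread among the counted steps, not a model's error; with 0.5 kcal/mol of margin on 0.8 kcal/mol, eight cases of ten share the sign of the shift, while its size runs from +0.3 kcal/mol to +1.1 kcal/mol.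

For the step at hand, 26.6 kcal/mol plus 0.8 kcal/mol gives 27.4 kcal/mol; in the conductor-like model of toluene the calculation finds 27.1 kcal/mol, a distance of 0.3 kcal/mol, inside the margin; with nothing added the gap would be 0.5 kcal/mol.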